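Notes to self on this step. Two bonds have to break in `C[C:10]1=[C:1](C(=O)C(F)(F)F)[O:6][C:9](=[O:7])[C:5]1=[O:2]>>C[C:10]([C:1](C(=O)C(F)(F)F)=[O:6])=[C:5]=[O:2].[C-:9]#[O+:7]`: O6-C9 and C9-C5. Nothing has to be made between atoms that start out unconnected; everything else happens among atoms already joined.

The reactant `C[C:10]1=[C:1](C(=O)C(F)(F)F)[O:6][C:9](=[O:7])[C:5]1=[O:2]` is a five-membered ring of C10, C1, O6, C9 and C5. Read the labels slowly. C10 carries the methyl group and is double-bonded to C1. C1 carries the trifluoroacetyl side chain and is joined to O6. C9 sits between O6 and C5 and holds O7 as a carbonyl oxygen; C5 holds O2 the same way. Both breaking bonds end at C9, so C9 leaves the ring with O7 still on it, and the ring is left open as a chain. The departing fragment is `[C-]#[O+]`, and the chain is `CC(=C=O)C(=O)C(=O)C(F)(F)F`.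

Now the bookkeeping on the chain. O6-C1 rises to a double bond. C5-C10 rises to a double bond. C10-C1 drops to a single bond. C5-O2 is drawn double on both sides, and C9-O7 is drawn double on the left and triple on the right. So in the chain C5 stands between C10 and O2 with a double bond on each side, and C1 is a ketone carbon next to the carbonyl of the side chain.

As drawn, from left to right, this step is a loss of carbon monoxide from a furan-2,3-dione to an alpha-oxoketene.

Two conventions to pin down for the numbers. Bond orders are Wiberg bond orders in the IAO basis and charges are IAO charges. Barriers are counted from the minimum at the reactant end of the path; unless something else is named they are given in electronic energy, in the gas phase, at B3LYP-D3(BJ)/def2-SVP.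

The bonds to watch along the path are O6-C9 and C9-C5, both at C9. At 2% of the stretch of the path in which the bonds change the electronic energy at B3LYP-D3(BJ)/def2-SVP in the gas phase is 6.4 kcal/mol above the minimum at the reactant end of the path, with O6-C9 at 1.49 Å (bond order 0.87), C9-C5 at 1.62 Å (0.84).

Where does the transition state lie? The transition state comes at 50% of the stretch of the path in which the bonds change, and judged by how far the bond changes have come, the transition state is late.

How high does the energy go? The calculation has a 32.0 kcal/mol barrier in electronic energy above the minimum at the reactant end of the path at B3LYP-D3(BJ)/def2-SVP in the gas phase, alongside a 30.9 kcal/mol barrier in electronic energy above the minimum at the reactant end of the path at ωB97M-V/def2-TZVP//B3LYP-D3(BJ)/def2-SVP in the gas phase.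

Do O6-C9 and C9-C5 change together or one after the other? Along the path C9-C5 lags behind O6-C9. O6-C9 is half changed at 24% of the stretch of the path in which the bonds change, and C9-C5 is half changed at 44% of that stretch.

How many stages does the path have? The path has a single stage.

C9 is the atom to watch next. At 98% of the stretch of the path in which the bonds change the electronic energy at B3LYP-D3(BJ)/def2-SVP in the gas phase is 27.2 kcal/mol above the minimum at the reactant end of the path, with O6-C9 at 2.50 Å (bond order 0.06), C9-C5 at 2.69 Å (0.05). At 98% of that stretch the path is not yet at its end: the energy there lies 6.1 kcal/mol above the minimum at the product end of the path. The step carries a reaction energy in electronic energy between the minima at the two ends of the path at B3LYP-D3(BJ)/def2-SVP in the gas phase that comes to 21.1 kcal/mol. B3LYP-D3(BJ)/def2-SVP puts this step's reaction energy too high: on the same geometries ωB97M-V/def2-TZVP gives +13.9 kcal/mol.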